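Both sides of `c1ccc([C:8]#[N+:4][S-:1])cc1.Fc1ccc([C:5]#[CH:2])cc1>>Fc1ccc(-[c:5]2[c:8](-c3ccccc3)[n:4][s:1][cH:2]2)cc1` can be read group by group. On the left, a phenyl group sits on C8. C8 is triply bonded to N4, which bears the formal plus charge, and N4 carries S1, which bears the formal minus charge. In the alkyne, a para-fluorophenyl group sits on C5, and C2 at the other end carries a hydrogen.

What must change between these structures? Two bonds form, C8-C5 and S1-C2. The product holds a five-membered ring of sulfur, nitrogen and three carbons, with the two aryl groups on neighbouring ring carbons. As drawn, from left to right, this step is a 1,3-dipolar cycloaddition of a nitrile sulfide to an alkyne.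

Where does the geometry come from? The saddle point and the minima on both sides were optimised at B3LYP-D3(BJ)/def2-SVP, and each other level is a single point on those structures. That leaves two open questions: how far does the barrier differ from level to level, and how far does the reaction energy? Unless something else is named, barriers are counted from the separated molecules and given in electronic energy, in the gas phase, at B3LYP-D3(BJ)/def2-SVP.

Take the same functional first. What does B3LYP/def2-SVP do to the barrier? In the calculation, with B3LYP-D3(BJ)/def2-SVP as the reference, B3LYP/def2-SVP//B3LYP-D3(BJ)/def2-SVP gives a barrier, counted from the separated molecules, that is 13.3 kcal/mol higher, in electronic energy in the gas phase.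

What happens on moving to another functional in the same basis set? Here PBE0-D3(BJ)/def2-SVP is the level to ask about, and with B3LYP-D3(BJ)/def2-SVP as the reference, PBE0-D3(BJ)/def2-SVP//B3LYP-D3(BJ)/def2-SVP moves the barrier, counted from the separated molecules, by no more than 0.9 kcal/mol, in electronic energy in the gas phase: the two values count as about the same.

And with a different functional and a different basis set at once? For that case, with B3LYP-D3(BJ)/def2-SVP as the reference, ωB97M-V/def2-TZVP//B3LYP-D3(BJ)/def2-SVP gives a barrier, counted from the separated molecules, that is 3.6 kcal/mol higher, in electronic energy in the gas phase.

Which barriers stand behind these shifts? Taking the levels in the same order, with the saddle point and the minima on both sides kept as optimised at B3LYP-D3(BJ)/def2-SVP, the barrier in electronic energy above the separated molecules in the gas phase comes to 6.1 kcal/mol at B3LYP-D3(BJ)/def2-SVP, 19.4 kcal/mol at B3LYP/def2-SVP, 5.2 kcal/mol at PBE0-D3(BJ)/def2-SVP and 9.7 kcal/mol at ωB97M-V/def2-TZVP.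

Now the reaction energies, from the separate molecules on the left to the product on the right. The geometry's own level gives a -77.2 kcal/mol reaction energy at B3LYP-D3(BJ)/def2-SVP in the gas phase, in electronic energy, between the separate, relaxed molecules of the two sides. The first single point comes to a -66.5 kcal/mol reaction energy at B3LYP/def2-SVP//B3LYP-D3(BJ)/def2-SVP in the gas phase, in electronic energy, between the separate, relaxed molecules of the two sides. Next stands a -87.9 kcal/mol reaction energy at PBE0-D3(BJ)/def2-SVP//B3LYP-D3(BJ)/def2-SVP in the gas phase, in electronic energy, between the separate, relaxed molecules of the two sides. The last entry in the series is a -84.9 kcal/mol reaction energy at ωB97M-V/def2-TZVP//B3LYP-D3(BJ)/def2-SVP in the gas phase, in electronic energy, between the separate, relaxed molecules of the two sides.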